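`C[Si](C)(C)[C:5](=[O:9])[CH:7]=[C:10]=[O:2].[CH:3]#[CH:6]>>C[Si](C)(C)[c:5]1[o:9][cH:3][cH:6][c:10](=[O:2])[cH:7]1`

`CC(=O)OC[C:5](=[O:9])[CH:7]=[C:10]=[O:2].[CH:3]#[CH:6]>>CC(=O)OC[c:5]1[o:9][cH:3][cH:6][c:10](=[O:2])[cH:7]1`

The two reactions drawn here belong to one class: read from left to right, each is a [4+2] cycloaddition of an alpha-oxoketene with an alkyne to a 4H-pyran-4-one.

One group is changed between the two structures: the trimethylsilyl member has a trimethylsilyl group on C5, and the acetoxymethyl member has an acetoxymethyl group there, a methylene carbon joined through oxygen to an acetyl unit. In both members the alpha-oxoketene is an open chain: O9 is double-bonded to C5, C5 is single-bonded to C7, C7 carries one hydrogen and is double-bonded to C10, and C10 is double-bonded to O2. The alkyne partner is acetylene, with a triple bond C3-C6 and one hydrogen on each carbon. Two bonds form in each reaction, O9-C3 and C10-C6, and no link between atoms breaks. In the same step C5-C7 rises to a double bond, O9-C5 drops to a single bond, C7-C10 drops to a single bond, and C3-C6 drops to a double bond. The changed group stands on C5, an atom that acquires no new partner and is next to O9, which does. Each product holds a six-membered ring with one oxygen in it. In that ring O9 joins C5 to C3, and C10 bears O2 as a ketone.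

Every barrier below is an electronic energy in the gas phase; one set of geometries, from B3LYP-D3(BJ)/def2-SVP, serves both levels; the zero of both barriers is the separated molecules; at 1.0 kcal/mol or less a gap counts as too close to call.

At B3LYP-D3(BJ)/def2-SVP the barrier is 13.7 kcal/mol for the trimethylsilyl member and 15.9 kcal/mol for the acetoxymethyl member: the trimethylsilyl member has the lower one, by 2.2 kcal/mol.

For the trimethylsilyl member the barrier at ωB97M-V/def2-TZVP is 21.7 kcal/mol, for the acetoxymethyl member it is 22.5 kcal/mol: 0.8 kcal/mol apart, and so too close to call.

From B3LYP-D3(BJ)/def2-SVP to ωB97M-V/def2-TZVP the trimethylsilyl member's barrier moves by +8.0 kcal/mol and the acetoxymethyl member's by +6.6 kcal/mol; the gap between the two, counted as the acetoxymethyl member's barrier less the trimethylsilyl member's, changes from +2.2 kcal/mol to +0.8 kcal/mol, by 1.4 kcal/mol.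

Over 299 counted pairs, made of 216 reactions of this class, a barrier's move has a median size of 7.6 kcal/mol, a gap's move one of 0.5 kcal/mol, and eight of ten gaps move by no more than 0.9 kcal/mol; where the gap is called at B3LYP-D3(BJ)/def2-SVP, in 196 pairs, the order holds at ωB97M-V/def2-TZVP in 168, turns in none and is too close to call in 28; this pair is one of those counted.

Where a further pair of the class comes in, the estimate of the gap at ωB97M-V/def2-TZVP is the gap at B3LYP-D3(BJ)/def2-SVP, to within 0.9 kcal/mol in eight cases of ten; against a gap's 0.5 kcal/mol, a barrier's own median move is 7.6 kcal/mol: twice as much or more; the 0.9 kcal/mol comes from the spread of the gaps' moves and holds nothing of the error of either level.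

For this pair the gap's move is 1.4 kcal/mol: beyond the 0.9 kcal/mol of eight in ten; the order of the two is called at B3LYP-D3(BJ)/def2-SVP and too close to call at ωB97M-V/def2-TZVP.

How often such an estimate holds was counted on some computed cases of the class; for further cases it may hold less often.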